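Start with the bonds that change, and look for them in the drawing: `CC(=O)O/[CH:4]=[CH:6]/[CH:5]=[CH:2]/C.FC(F)(F)[CH:8]=[O:7]>>CC(=O)O[C@@H:4]1[CH:6]=[CH:5][C@H:2](C)[O:7][C@H:8]1C(F)(F)F`. C4-C8 forms and C2-O7 forms, so two new bonds tie the two molecules together. C4, C6, C5, C2, O7 and C8 then make up a ring of six atoms in the product, with the acetoxy group on C4, the methyl group on C2 and the trifluoromethyl group on C8. C8-O7 drops to a single bond, C4-C6 drops to a single bond, C5-C2 drops to a single bond, and C6-C5 rises to a double bond. The step drawn here, read from left to right, is a hetero-Diels-Alder reaction of a diene with a heterodienophile.

How high is the barrier of this step? And when you quote that barrier, which number do you mean? Fix a baseline now: what follows is electronic energy at ωB97M-V/def2-TZVP on geometries from B3LYP-D3(BJ)/def2-SVP in the gas phase, with each barrier counted from the separated molecules, wherever nothing else is named. On that footing, the calculation finds a barrier of 16.1 kcal/mol above the separated molecules, in electronic energy at ωB97M-V/def2-TZVP//B3LYP-D3(BJ)/def2-SVP in the gas phase.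

Now walk through the kinds of energy, beginning from that bare electronic value. Zero-point energy comes next, and with it you read a barrier of 17.9 kcal/mol above the separated molecules, in electronic energy with zero-point energy at ωB97M-V/def2-TZVP//B3LYP-D3(BJ)/def2-SVP in the gas phase. At B3LYP-D3(BJ)/def2-SVP in the gas phase, electronic energy with zero-point energy in place of electronic energy raises the barrier, counted from the separated molecules, by 1.8 kcal/mol. What about enthalpy? Here you find a barrier of 16.9 kcal/mol above the separated molecules, in enthalpy at ωB97M-V/def2-TZVP//B3LYP-D3(BJ)/def2-SVP in the gas phase. At B3LYP-D3(BJ)/def2-SVP in the gas phase, enthalpy in place of electronic energy moves the barrier, counted from the separated molecules, by 0.8 kcal/mol: the two values count as about the same. Free energy is the next kind, and it brings a barrier of 32.5 kcal/mol above the separated molecules, in free energy (harmonic, 1 atm) at ωB97M-V/def2-TZVP//B3LYP-D3(BJ)/def2-SVP in the gas phase. At B3LYP-D3(BJ)/def2-SVP in the gas phase, free energy (harmonic, 1 atm) in place of electronic energy raises the barrier, counted from the separated molecules, by 16.4 kcal/mol.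

What changes when the low modes are treated differently? The treatment after Grimme gives each vibration an entropy between that of a harmonic oscillator and that of a free rotor, closer to the rotor the softer the vibration, while zero-point energy and enthalpy stay harmonic. With that treatment, the calculation has a barrier of 32.8 kcal/mol above the separated molecules, in free energy (low modes after Grimme, 1 atm) at ωB97M-V/def2-TZVP//B3LYP-D3(BJ)/def2-SVP in the gas phase. Then comes the standard state: you now read a barrier of 30.6 kcal/mol above the separated molecules, in free energy (harmonic, 1 M) at ωB97M-V/def2-TZVP//B3LYP-D3(BJ)/def2-SVP in the gas phase, and beside it a barrier of 30.9 kcal/mol above the separated molecules, in free energy (low modes after Grimme, 1 M) at ωB97M-V/def2-TZVP//B3LYP-D3(BJ)/def2-SVP in the gas phase.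

Next, keep the geometries and change the level of theory. One set of structures, the saddle point and the minima on both sides as optimised at B3LYP-D3(BJ)/def2-SVP, gives a barrier in electronic energy above the separated molecules in the gas phase of 9.5 kcal/mol at B3LYP-D3(BJ)/def2-SVP, 14.1 kcal/mol at M06-2X/6-311+G(d,p), 11.9 kcal/mol at M06-2X/6-31G(d), 8.6 kcal/mol at PBE0-D3(BJ)/def2-SVP and 16.1 kcal/mol at ωB97M-V/def2-TZVP. Which way does each move go? Going from B3LYP-D3(BJ)/def2-SVP to M06-2X/6-31G(d)//B3LYP-D3(BJ)/def2-SVP, in electronic energy in the gas phase, raises the barrier, counted from the separated molecules, by 2.4 kcal/mol. Likewise, going from B3LYP-D3(BJ)/def2-SVP to M06-2X/6-311+G(d,p)//B3LYP-D3(BJ)/def2-SVP, in electronic energy in the gas phase, raises the barrier, counted from the separated molecules, by 4.6 kcal/mol. For the third comparison, going from B3LYP-D3(BJ)/def2-SVP to PBE0-D3(BJ)/def2-SVP//B3LYP-D3(BJ)/def2-SVP, in electronic energy in the gas phase, moves the barrier, counted from the separated molecules, by 0.9 kcal/mol: the two values count as about the same.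

Last, what happens when you surround the molecules with a continuum? Take one solvent and its first model: going from the gas phase to a conductor-like polarizable continuum model of acetonitrile at B3LYP-D3(BJ)/def2-SVP, in electronic energy, moves the barrier, counted from the separated molecules, by 0.7 kcal/mol: the two values count as about the same. The second model of that same solvent is next: going from the gas phase to the SMD (solvation model based on density) continuum model of acetonitrile at B3LYP-D3(BJ)/def2-SVP, in electronic energy, moves the barrier, counted from the separated molecules, by 0.4 kcal/mol: the two values count as about the same. Then change the solvent: going from the gas phase to a conductor-like polarizable continuum model of toluene at B3LYP-D3(BJ)/def2-SVP, in electronic energy, moves the barrier, counted from the separated molecules, by 0.4 kcal/mol: the two values count as about the same, and going from the gas phase to the SMD (solvation model based on density) continuum model of toluene at B3LYP-D3(BJ)/def2-SVP, in electronic energy, moves the barrier, counted from the separated molecules, by 0.4 kcal/mol: the two values count as about the same.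

Where does the step lead? The path shows a reaction energy of -27.9 kcal/mol between the minima at the two ends of the path, in electronic energy at B3LYP-D3(BJ)/def2-SVP in the gas phase. It also shows a reaction energy of -33.0 kcal/mol between the minima at the two ends of the path, in electronic energy at ωB97M-V/def2-TZVP//B3LYP-D3(BJ)/def2-SVP in the gas phase. The transition state computed for this step is the exo one.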